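Begin at the reactant end of the path, before any bond has started to change: the step as drawn is `N#C[C@@H:2]1[C:4](=O)[CH:8]=[C:7]1Br>>N#C/[CH:2]=[C:7](/Br)[CH:8]=[C:4]=O`. As drawn, from left to right, this step is an electrocyclic ring opening of a cyclobutenone to a vinylketene. The reactant, `N#C[C@@H:2]1[C:4](=O)[CH:8]=[C:7]1Br`, is a four-membered ring of carbon atoms. Read around the ring, the atoms run C2, C4, C8, C7 and back to C2. C4 is the carbonyl carbon, with a double bond to its oxygen, and it is bonded to C2 on one side and to C8 on the other. C2 is the saturated ring carbon, a stereocentre as drawn, and it carries a hydrogen and the cyano group. The cyano group therefore stands directly on one end of the bond that is to break. C8 carries a hydrogen and is joined by the ring's double bond to C7. C7 carries the bromine and closes the ring by its single bond to C2, so the bromine stands on the carbon next to the one bearing the cyano group.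

Reactant and product are isomers, with one molecule on each side of the arrow. One bond breaks: C4-C2, the ring bond between the carbonyl carbon and the carbon bearing the cyano group. No bond forms between atoms that were apart in the reactant. With C4-C2 broken the ring is open, and a chain runs from C2 through C7 and C8 to C4 and ends at the oxygen. Three further bonds change as drawn. C7-C2 rises to a double bond, which joins the carbon bearing the cyano group to the carbon bearing the bromine. C8-C7 drops to a single bond. C4-C8 rises to a double bond, and C4, still double-bonded to its oxygen, becomes the middle carbon of the ketene unit of the product, `N#C/[CH:2]=[C:7](/Br)[CH:8]=[C:4]=O`. The groups stay on their atoms: the cyano group and a hydrogen on C2, the bromine on C7, a hydrogen on C8. C4 carries nothing beyond its oxygen. In the product the bromine thus stands on the carbon that links the new carbon-carbon double bond at the cyano end to the ketene unit. Energies are electronic, at B3LYP-D3(BJ)/def2-SVP in the gas phase, counted from the minimum at the reactant end of the path; how far a bond has come means the share made of its change in Wiberg bond order between the path's two ends. 19.2 kcal/mol up to the saddle point, -9.1 kcal/mol from end to end of the path. The saddle point in numbers: C4-C2 2.16 Å (bond order 0.36). The 632 steps of its class, computed alike, have a median of 59% for how far the breaking bond has come at the saddle point, and eight of ten lie between 56% and 63%; here it is 61%: this step lies inside that span. Of these steps the half with a reaction energy of -1.5 kcal/mol or under has its saddle points at a median of 58%, the other half at 60%: in this class the bonds have come less far at the saddle points of the steps with the lower reaction energies; this step is of the half with the lower reaction energies. Beside two other classes computed alike, from the most downhill on, each with its median reaction energy and the median of how far the bonds have come at its saddle points: a 1,3-dipolar cycloaddition of a nitrone to an alkyne, 223 steps: -43.3 kcal/mol, 31%; a cycloreversion of a primary ozonide to a carbonyl oxide and a carbonyl compound, 32 steps: -10.1 kcal/mol, 54%; this step's class, 632 steps: -1.5 kcal/mol, 59%. In this step's class the bonds have come within 4 points of the class's median in eight of ten or more of the steps: so much to allow for on a next step of the class; less far the lower that next step's reaction energy.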